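What happens along the path of the step `[H]/N=[C:4](/N)[CH2:9][O:1][CH:3]=O>>[O:1]=[CH2:9].[H]/N=[C:4](/N)[CH:3]=O`, and how high is its barrier?

C4 carries two nitrogens, one doubly bonded with its hydrogen and one singly bonded as an amino group, and its third neighbour is the methylene carbon C9. C9 is bonded to O1, and O1 is bonded to C3, the carbon of a formyl group with its own doubly bonded oxygen. The reacting atoms of the reactant `[H]/N=[C:4](/N)[CH2:9][O:1][CH:3]=O` therefore stand in an open chain: C4, C9, O1, C3. The products are `[CH2:9]=[O:1]`, which holds C9 and O1, and `[H]/N=[C:4](/N)[CH:3]=O`, in which C3 sits directly on C4. Reading the two sides against each other fixes the bond changes. C4-C3 forms, C9-C4 breaks, C3-O1 breaks, and C9-O1 rises to a double bond. The nitrogens stay on C4, and C3 keeps its hydrogen and its doubly bonded oxygen. The hydrogens on C9 stay there too, so the methylene end of the chain becomes the carbon of formaldehyde. No hydrogen moves between atoms, and both sides are drawn neutral, with no formal charge. At the transition state the four atoms C4, C9, O1 and C3 form a ring.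

From the structures one would expect the carbonyl carbon C3 to be the electrophilic end. The forecaster reasoned that the natural opening move would be C4 bending toward C3, much like an intramolecular addition to a carbonyl. The forecaster thought that C4 would be a poor carbon nucleophile beside its two nitrogens. The forecaster judged that this approach would be costly but still the easiest lever. Once C4-C3 had partly formed, O1 should be pushed off C3. The forecaster expected C9-C4 to give way only after that, when the methylene could become formaldehyde. The forecaster concluded that C4-C3 would change before C3-O1. It expected a bond-making stage and then a fragmentation stage, which would make a path in two stages. The forecaster expected the transition state to be central, since a ring of four atoms should be neither like the reactant nor like the product. The forecaster judged the height of the barrier from the four-atom ring and from the poor nucleophilicity of C4.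

Now the calculation, followed from the reactant end of the path with the four ring atoms in view. Energies are given in electronic energy at B3LYP-D3(BJ)/def2-SVP in the gas phase, unless something else is named, and a barrier is counted from the minimum at the reactant end of the path. The bond orders are of Wiberg's kind, in the IAO basis and the charges are IAO charges.

Where does the transition state lie on the path? The transition state comes at 54% of the stretch of the path in which the bonds change. The blind forecast that the transition state would be central holds: judged by how far the bond changes have come, the transition state is central.

What does the ring look like at that point? In the ring of C4, C9, O1 and C3, at 54% of the stretch of the path in which the bonds change the electronic energy at B3LYP-D3(BJ)/def2-SVP in the gas phase is 85.9 kcal/mol above the minimum at the reactant end of the path, with C4-C3 at 1.90 Å (bond order 0.47), C9-C4 at 2.02 Å (0.37), C3-O1 at 1.68 Å (0.53).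

How high is that point over the reactant? The climb comes out as a barrier of 85.9 kcal/mol in electronic energy above the minimum at the reactant end of the path at B3LYP-D3(BJ)/def2-SVP in the gas phase. Beside it stands a barrier of 87.2 kcal/mol in electronic energy above the minimum at the reactant end of the path at ωB97M-V/def2-TZVP//B3LYP-D3(BJ)/def2-SVP in the gas phase. The blind forecast of 52.0 kcal/mol for the barrier in electronic energy above the minimum at the reactant end of the path at B3LYP-D3(BJ)/def2-SVP in the gas phase was 33.9 kcal/mol too low.

Do the bonds change together or one after the other? The place to read this is the progress of each bond along the stretch. C4-C3 reaches half of its change at 55% of the stretch of the path in which the bonds change, C9-C4 reaches half of its change at 49% of that stretch and C3-O1 reaches half of its change at 51% of that stretch. The forecast that C9-C4 would give way last does not hold: it reaches half of its change slightly before C4-C3 does. The blind forecast that C4-C3 would change before C3-O1 along the path does not hold: along the path C3-O1 and C4-C3 change together. As for the shape of the path, the forecast that the path would run in two stages does not hold: along the path the bonds change in one stage.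

The same three bonds are worth a second look further along the path. At 97% of the stretch of the path in which the bonds change the electronic energy at B3LYP-D3(BJ)/def2-SVP in the gas phase is 45.5 kcal/mol above the minimum at the reactant end of the path, with C4-C3 at 1.59 Å (bond order 0.89), C9-C4 at 2.45 Å (0.04), C3-O1 at 2.16 Å (0.09). The point at 97% of that stretch is not the path's end: its energy stands 18.7 kcal/mol above the minimum at the product end of the path. The calculation gives a 26.8 kcal/mol reaction energy in electronic energy between the minima at the two ends of the path at B3LYP-D3(BJ)/def2-SVP in the gas phase.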